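Let us begin with what is on the board: `C[C:1]#[N+:9][CH2-:6]` and `CCO[C:2]1=[CH:4]CCC1`. In the first molecule a methyl group sits on C1, N9 carries the formal positive charge, and C6 is a bare methylene end with the formal negative charge. The second molecule is a five-membered ring with one double bond and an ethoxy group on that bond. Its ethoxy group sits on C2, and C4, the other carbon of the double bond, carries one hydrogen and no other group.

Two bonds must form, and the ends can pair in two ways. The path named ethoxy-bearing carbon at unsubstituted carbon is drawn `C[C:1]#[N+:9][CH2-:6].CCO[C:2]1=[CH:4]CCC1>>CCO[C@:2]12CCC[C@H:4]1[C:1](C)=[N:9][CH2:6]2`: C1-C4 forms and C6-C2 forms, which puts C2 next to the bare methylene. The path named ethoxy-bearing carbon at substituted carbon is drawn `C[C:1]#[N+:9][CH2-:6].CCO[C:2]1=[CH:4]CCC1>>CCO[C@@:2]12CCC[C@@H:4]1[CH2:6][N:9]=[C:1]2C`: C1-C2 forms and C6-C4 forms, which puts C2 next to the methyl-bearing C1. In both, C2-C4 drops to a single bond and C1-N9 drops from a triple to a double bond.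

What would one expect from these drawings alone? The forecaster reasoned that C6 would be the nucleophilic end of the dipole and C1 the electrophilic end, which is probably mistaken, since the nucleophilic end of a simple nitrile ylide is usually the nitrile carbon, here C1. The forecaster thought that the ethoxy group would push electron density onto C4, and that C2 would tolerate positive charge. The forecaster argued that the filled orbital of the double bond and the empty orbital of the dipole would make the decisive interaction. On the forecaster's view of the dipole's ends, that pairing should join C4 to C1 and leave C2 to meet C6. The other pairing would set C6 against C4 and C1 against C2, and the forecaster judged that arrangement mismatched. The forecaster thought that C2 would also bond to the bare methylene C6 with greater ease than to the methyl-bearing C1. The forecaster expected that the ethoxy-bearing carbon at unsubstituted carbon path would have the lower barrier, by a clear gap.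

Unless the sentence names something else, read every energy as electronic energy at ωB97M-V/def2-TZVP on geometries from B3LYP-D3(BJ)/def2-SVP in the gas phase and every barrier as measured from the separated molecules. The blind forecast that the ethoxy-bearing carbon at unsubstituted carbon path would have the lower barrier does not hold: the barrier in electronic energy above the separated molecules at ωB97M-V/def2-TZVP//B3LYP-D3(BJ)/def2-SVP in the gas phase on the ethoxy-bearing carbon at substituted carbon path, 11.9 kcal/mol, is lower than that on the ethoxy-bearing carbon at unsubstituted carbon path, 13.2 kcal/mol. As for the size of the gap, the blind forecast of 3.5 kcal/mol for the gap by which the ethoxy-bearing carbon at unsubstituted carbon path would lie below the other, both barriers taken in electronic energy above the separated molecules at ωB97M-V/def2-TZVP//B3LYP-D3(BJ)/def2-SVP in the gas phase, came out 4.8 kcal/mol too large.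

Now we walk each path out to its saddle point, and for that we need one definition: by bond order is meant the Wiberg bond order in the IAO basis, at B3LYP-D3(BJ)/def2-SVP. We start from a geometry that has 2.40 Å for C1-C4 and 2.44 Å for C6-C2 at the transition state of the ethoxy-bearing carbon at unsubstituted carbon path. How far have these two bonds come? C1-C4 stands at 25% of its change in bond order, and C6-C2 stands at 26% of its change in bond order. The rival saddle point has 2.33 Å for C1-C2 and 2.55 Å for C6-C4 at the transition state of the ethoxy-bearing carbon at substituted carbon path. Counting bond order there as well, C1-C2 stands at 26% of its change in bond order, and C6-C4 stands at 24% of its change in bond order.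

With both saddle points on the board, we can set the two paths side by side. The ethoxy-bearing carbon at substituted carbon path is favoured over the ethoxy-bearing carbon at unsubstituted carbon path, of the paths computed, and the barrier in electronic energy above the separated molecules at ωB97M-V/def2-TZVP//B3LYP-D3(BJ)/def2-SVP in the gas phase of the ethoxy-bearing carbon at unsubstituted carbon path lies 1.3 kcal/mol above that of the ethoxy-bearing carbon at substituted carbon path.

What sets the two saddle points apart? Take the balance of the forming bonds in each. At the transition state of the ethoxy-bearing carbon at substituted carbon path, C1-C2 and C6-C4 are about equally far along. At the transition state of the ethoxy-bearing carbon at unsubstituted carbon path, C6-C2 and C1-C4 are about equally far along. Where do they stand along the path? The transition state is early in both paths. And what about the products? The reaction energy in electronic energy between the separate, relaxed molecules of the two sides at ωB97M-V/def2-TZVP//B3LYP-D3(BJ)/def2-SVP in the gas phase on the ethoxy-bearing carbon at substituted carbon path, -75.2 kcal/mol, and that on the ethoxy-bearing carbon at unsubstituted carbon path, -74.8 kcal/mol, are about the same. One last look at the two barriers: the barrier in electronic energy above the separated molecules at B3LYP-D3(BJ)/def2-SVP in the gas phase on the ethoxy-bearing carbon at unsubstituted carbon path, 9.5 kcal/mol, is higher than that on the ethoxy-bearing carbon at substituted carbon path, 8.2 kcal/mol.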